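You have one ether in front of you today, `FC(F)(F)/[CH:1]=[CH:4]/[O:6][CH2:3][CH:8]=[CH2:9]`, so start with what is drawn. A trifluoromethyl group sits on C1, and C1 is doubly bonded to C4. C4 carries the ether oxygen O6, and O6 is tied to the methylene carbon C3. From C3 the chain goes on to C8, and C8 is doubly bonded to the terminal methylene carbon C9. Apart from the trifluoromethyl group on C1, these atoms carry nothing but hydrogen.

What can such a chain do? Its two ends, C1 and C9, can join. In the step C1-C9 forms and O6-C3 breaks. C4-O6 rises to a double bond, and so does C3-C8. C1-C4 drops to a single bond, and so does C8-C9. You can read all of this in `FC(F)(F)/[CH:1]=[CH:4]/[O:6][CH2:3][CH:8]=[CH2:9]>>FC(F)(F)[C@@H:1]([CH2:9][CH:8]=[CH2:3])[CH:4]=[O:6]`. You end with an aldehyde at C4, and C1 now carries the trifluoromethyl group, the aldehyde carbon and the allyl chain.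

Where is the fork? The bonds are the same on both paths. What tells the paths apart is the shape of the transition state. There the reacting atoms form a ring of six atoms, a chair on one path and a boat on the other. The chair path ends at `[CH2:3]=[CH:8][CH2:9][C@@H:1]([CH:4]=[O:6])C(F)(F)F` and the boat path at `[CH2:3]=[CH:8][CH2:9][C@H:1]([CH:4]=[O:6])C(F)(F)F`. Compare the two drawings and you will see opposite configurations at C1: they are mirror images, but the hand drawn is arbitrary, since the ether is achiral and each path gives both enantiomers.

What would you say from the structures alone? The forecaster reasoned that the boat would eclipse the two three-atom halves of that ring. The forecaster thought that the chair would stagger them and keep the partial bonds aligned. The forecaster expected that the trifluoromethyl group on C1 would press on the reacting atoms in the boat. It reasoned that this would somewhat enlarge the gap between the paths. The forecaster judged that the chair path would have the lower barrier.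

Now for the energies. What follows is electronic energy at ωB97M-V/def2-TZVP on geometries from B3LYP-D3(BJ)/def2-SVP in the gas phase wherever nothing else is named, with each barrier counted from the reactant at its lowest located minimum. On the order of the two paths, the blind forecast that the chair path would have the lower barrier holds: the barrier in electronic energy above the reactant at its lowest located minimum at ωB97M-V/def2-TZVP//B3LYP-D3(BJ)/def2-SVP in the gas phase on the chair path, 33.1 kcal/mol, is lower than that on the boat path, 37.2 kcal/mol. The blind forecast of 6.0 kcal/mol for the gap by which the chair path would lie below the other, both barriers taken in electronic energy above the reactant at its lowest located minimum at ωB97M-V/def2-TZVP//B3LYP-D3(BJ)/def2-SVP in the gas phase, came out 1.9 kcal/mol too large, which counts as a hit. In the calculation, the barrier in electronic energy above the reactant at its lowest located minimum at ωB97M-V/def2-TZVP//B3LYP-D3(BJ)/def2-SVP in the gas phase of the chair path lies 4.1 kcal/mol below that of the boat path. The chair path is favoured over the boat path, of the paths computed.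

What do the two transition states look like? To follow the bonds you need a measure, and here the bond orders are of Wiberg's kind, in the IAO basis, at B3LYP-D3(BJ)/def2-SVP. Where on the path do the two saddle points stand? The transition state is central in both paths. How do the two paths compare over the bonds that form and break? The two paths are about the same in the mean share of their change in bond order that the two forming and breaking bonds have made and the share of its change in bond order that C1-C9 has made, all at the transition state.

What differs, then? Take O6-C3, the bond that breaks. The share of its change in bond order that O6-C3 has made at the chair transition state, 55%, is smaller than that at the boat transition state, 61%. Now set that bond beside C1-C9, the bond that forms. On the chair side, O6-C3 is further along than C1-C9 at the chair transition state. On the boat side, O6-C3 is further along than C1-C9 at the boat transition state. And how evenly does the change run through the ring of the transition state? The synchronicity at the chair transition state, 0.72, is larger than that at the boat transition state, 0.65.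

What about the two ends of the paths? The reaction energy in electronic energy between the separate, relaxed molecules of the two sides at ωB97M-V/def2-TZVP//B3LYP-D3(BJ)/def2-SVP in the gas phase on the boat path, -15.0 kcal/mol, and that on the chair path, -14.8 kcal/mol, are about the same. Since enantiomers have the same energy, the small gap can only come from the conformers computed. Finally, you can set a second pair of barriers beside the ones you have seen: the barrier in electronic energy above the reactant at its lowest located minimum at B3LYP-D3(BJ)/def2-SVP in the gas phase on the boat path, 31.2 kcal/mol, is higher than that on the chair path, 27.6 kcal/mol.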